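`CC(=O)OC[C:7](=[O:4])[CH:9]=[C:1]=[O:2].[CH:3]#[CH:5]>>CC(=O)OC[c:7]1[o:4][cH:3][cH:5][c:1](=[O:2])[cH:9]1`

`Fc1c(F)c(F)c([C:7]([CH:9]=[C:1]=[O:2])=[O:4])c(F)c1F.[CH:3]#[CH:5]>>Fc1c(F)c(F)c(-[c:7]2[cH:9][c:1](=[O:2])[cH:5][cH:3][o:4]2)c(F)c1F`

As drawn, from left to right, either reaction is a [4+2] cycloaddition of an alpha-oxoketene with an alkyne to a 4H-pyran-4-one.

What stays the same in both reactions is the reacting chain and its partner. The acetoxymethyl member and the pentafluorophenyl member each carry a ketone carbon, C7, with its oxygen O4. C7 is joined to C9, a carbon with one hydrogen, and C9 is double-bonded to the ketene carbon C1, which holds O2. The partner in each case is acetylene, with C3 and C5 joined by a triple bond.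

Two new bonds form in each reaction: O4-C3 and C1-C5. No bond breaks outright. The rest is a reshuffling of the drawn bonds: C3-C5 becomes a double bond, C7-C9 rises to a double bond, O4-C7 drops to a single bond and C9-C1 drops to a single bond.

The one group that changes stands on C7. In the acetoxymethyl member it is a methylene carbon bearing the oxygen of an acetate ester. In the pentafluorophenyl member it is a benzene ring, bonded through one carbon, with fluorine on each of the other five. C7 forms no new bond of its own; it stands next to O4, which does.

Each product has a six-membered ring holding one oxygen. That ring runs O4, C3, C5, C1, C9, C7 and back to O4, with O2 as the carbonyl oxygen on C1 and each member's group on C7.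

Which barrier is the lower is said only for gaps over 1.0 kcal/mol; for either member a barrier is the height above the separated molecules; no structure is optimised anew in the solvent model: the geometries are the gas-phase ones; the numbers compared are electronic energies at B3LYP-D3(BJ)/def2-SVP.

In the gas phase the barrier is 15.9 kcal/mol for the acetoxymethyl member and 14.0 kcal/mol for the pentafluorophenyl member; between the two lies a gap of 1.9 kcal/mol, the pentafluorophenyl member being the lower.

The barriers in a conductor-like polarizable continuum model of toluene are 17.3 kcal/mol for the acetoxymethyl member and 15.6 kcal/mol for the pentafluorophenyl member; the pentafluorophenyl member's is the lower by 1.7 kcal/mol.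

Set against the gas phase, the conductor-like model of toluene moves the acetoxymethyl member's barrier by +1.4 kcal/mol and the pentafluorophenyl member's by +1.6 kcal/mol; with its sign, as the pentafluorophenyl member's barrier less the acetoxymethyl member's, the gap reads -1.9 kcal/mol and then -1.7 kcal/mol: a move of 0.2 kcal/mol.

Taking the counted pairs of the class together, 299 pairs of 216 reactions, a barrier's move has a median size of 1.4 kcal/mol, a gap's move one of 0.2 kcal/mol, and eight of ten gaps move by no more than 0.4 kcal/mol; counted over the 196 pairs whose gap is called in the gas phase: the same order in the conductor-like model of toluene in 181, the other order in none, too close to call in 15; the count takes in this pair too.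

Where a further pair of the class comes in, take the gap in the gas phase as the estimate of the gap in the conductor-like model of toluene, usually to within 0.4 kcal/mol; a barrier by itself moves by 1.4 kcal/mol in the median, at least twice as far as a gap (0.2 kcal/mol); what is counted is what the change of medium does to a pair's gap, not the error of the continuum model.

Here the gap moves by 0.2 kcal/mol, which is within the allowance of 0.4 kcal/mol; the pair's order holds: the pentafluorophenyl member has the lower barrier in the gas phase and in the conductor-like model of toluene.

How often such an estimate holds was counted on some computed cases of the class; for further cases it may hold less often.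

With the geometries unchanged, a better level, ωB97M-V/def2-TZVP, gives gas-phase barriers of 22.5 kcal/mol for the acetoxymethyl member and 21.7 kcal/mol for the pentafluorophenyl member. By those values the two barriers are too close to rank. In toluene, by the same solvent shifts as above, they become 23.9 kcal/mol for the acetoxymethyl member and 23.3 kcal/mol for the pentafluorophenyl member, so there the two barriers are too close to rank.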